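Let us stand at the reactant end of the path and write the step on the board: `N#C[C:4]1=[C:3](c2cccnc2)[O:9][C:5](=[O:2])[C:10]1=[O:6]>>N#C[C:4]([C:3](c1cccnc1)=[O:9])=[C:10]=[O:6].[C-:5]#[O+:2]`. The step drawn here, read from left to right, is a loss of carbon monoxide from a furan-2,3-dione to an alpha-oxoketene.

We take the left side atom by atom. It is a five-membered ring, and we can read it around from O9: O9 to C5, C5 to C10, C10 to C4, C4 to C3, and C3 back to O9. C3 carries the pyridine ring and is double-bonded to C4. C4 carries the cyano group. O9 is the ring oxygen. C5 and C10 are bonded to each other, and each is a carbonyl carbon, C5 with O2 and C10 with O6.

Now the right side, where two molecules stand in place of one. C5 and O2 are carbon monoxide, and the ring is gone. The cyano group stays on C4 and the pyridine ring stays on C3, which now has O9 as its carbonyl oxygen. C10 keeps O6 and forms the ketene end on C4.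

So two bonds must break, O9-C5 and C5-C10, and both of them are bonds to C5. The drawing also rewrites the bonds around them. O9-C3 rises to a double bond. C4-C3 drops to a single bond. C10-C4 rises to a double bond. C5-O2 rises to a triple bond.

The timing of the two breaks and the height of the path belong to the calculation. Here the level is B3LYP-D3(BJ)/def2-SVP in the gas phase, energies are told in electronic energy and a barrier is measured from the minimum at the reactant end of the path, save where something else is named. Bond orders are Wiberg bond orders in the IAO basis.

Do O9-C5 and C5-C10 change together, or one after the other? Along the path C5-C10 lags behind O9-C5.

The atom to watch is C5, with O9 on one side and C10 on the other. At 49% of the stretch of the path in which the bonds change, the electronic energy at B3LYP-D3(BJ)/def2-SVP in the gas phase is 31.4 kcal/mol above the minimum at the reactant end of the path, with O9-C5 at 2.12 Å (bond order 0.22), C5-C10 at 2.07 Å (0.37).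

Where does the transition state lie? The transition state is reached at 58% of the stretch of the path in which the bonds change.

How far have the bond changes come there? Judged by how far the bond changes have come at the transition state, 76% on average (under 40% early, over 60% late), the transition state is late; the per cent of the stretch says where it lies on the way, which is another measure.

How high is that transition state? The calculation gives a barrier of 31.8 kcal/mol above the minimum at the reactant end of the path, in electronic energy at B3LYP-D3(BJ)/def2-SVP in the gas phase. Right beside it stands a barrier of 28.5 kcal/mol above the minimum at the reactant end of the path, in electronic energy at ωB97M-V/def2-TZVP//B3LYP-D3(BJ)/def2-SVP in the gas phase.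

We stay with C5 and look again at O9-C5 and C5-C10. At 98% of the stretch of the path in which the bonds change, the electronic energy at B3LYP-D3(BJ)/def2-SVP in the gas phase is 28.9 kcal/mol above the minimum at the reactant end of the path, with O9-C5 at 2.51 Å (bond order 0.06), C5-C10 at 2.70 Å (0.05). At 98% of that stretch the path is not yet at its end: the energy there lies 5.8 kcal/mol above the minimum at the product end of the path. For the whole step, we arrive at a reaction energy that comes to 23.1 kcal/mol between the minima at the two ends of the path, in electronic energy at B3LYP-D3(BJ)/def2-SVP in the gas phase. On the same geometries the more reliable ωB97M-V/def2-TZVP gives this step a reaction energy of +14.5 kcal/mol.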